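In `CC[C:4](=[O:3])/[C:7](c1cccnc1)=[C:1](/C)[O:6][SiH3:5]>>CC/[C:4]([O:3][SiH3:5])=[C:7](\c1cccnc1)[C:1](C)=[O:6]`, which bonds have to be made and broken, and what does each reacting atom carry?

O3-Si5 has to form and O6-Si5 has to break: those are the two bonds made or lost outright. The step drawn here, read from left to right, is a 1,5-shift of a silyl group between the two oxygens of a silyl enol ether of a 1,3-dicarbonyl compound.

Start with the reactant, `CC[C:4](=[O:3])/[C:7](=[C:1](/C)[O:6][SiH3:5])c1cccnc1`. C1 carries a methyl group and O6, and O6 carries Si5, the silicon of the silyl group, with three hydrogens on it. C1 is joined by a double bond to C7. C7 carries a pyridine ring through one of its ring carbons, and one further ring carbon separates that point of attachment from the ring nitrogen. C7 is also bonded to C4, a carbonyl carbon that bears an ethyl group and a double bond to O3. The reacting atoms therefore form a chain, O6, C1, C7, C4, O3, with the silylated oxygen at one end and the bare carbonyl oxygen at the other. The ends differ: the methyl group stands on C1 and the ethyl group on C4, so moving the silyl group gives a different compound, an isomer of the reactant. Every atom has a formal charge of zero on both sides.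

Four bonds of the chain change as well. C4-C7 rises to a double bond and C1-O6 rises to a double bond, while O3-C4 drops to a single bond and C7-C1 drops to a single bond. In the product, `CC/[C:4]([O:3][SiH3:5])=[C:7](/[C:1](C)=[O:6])c1cccnc1`, the new silyl enol ether stands at O3 and C4, and the new ketone at C1 and O6.

Geometries from B3LYP-D3(BJ)/def2-SVP; on them electronic energies in the gas phase, barriers from the reactant at its lowest located minimum. At B3LYP-D3(BJ)/def2-SVP this step's barrier is 4.8 kcal/mol, at B3LYP-D3(BJ)/def2-TZVP 4.7 kcal/mol: a move by -0.1 kcal/mol. Of its class 96 steps are computed alike: for them that move has a median of +0.7 kcal/mol, and eight of ten lie between +0.2 kcal/mol and +1.4 kcal/mol: this step lies under the lower end of that span. In eight of ten or more of these steps the class's median, added to the barrier at B3LYP-D3(BJ)/def2-SVP, gave the barrier at B3LYP-D3(BJ)/def2-TZVP to within 0.7 kcal/mol: on a next step of the class computed alike allow for that much. This step's own sum, 5.5 kcal/mol, misses its barrier at B3LYP-D3(BJ)/def2-TZVP by 0.8 kcal/mol: more than the allowance; with nothing added the two barriers lie 0.1 kcal/mol apart; this step is one of the 96 steps counted.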